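`CC(C)(C)/[CH:6]=[N+:8](/C)[O-:4].C1[CH:9]=[CH:7]1`

Student: My notes hold several different barriers for this one cycloaddition, so what does "the barrier" mean here?

Tutor: Let us begin with the bonds. C6-C9 forms, and O4-C7 forms. C6-N8 drops to a single bond and C9-C7 drops to a single bond. The two molecules are `CC(C)(C)/[CH:6]=[N+:8](/C)[O-:4]` and `C1[CH:9]=[CH:7]1`, and what comes out is `CC(C)(C)[C@@H:6]1[N:8](C)[O:4][C@@H:7]2C[C@H:9]12`. At the transition state the reacting atoms make a ring of five atoms, C6, N8, O4, C7 and C9, and its shape is exo. All your numbers belong to this one saddle point. Two questions stay open. From where is the height counted? And which level of theory supplies the energies?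

Any answer needs a convention, and ours is this: the level is ωB97M-V/def2-TZVP//B3LYP-D3(BJ)/def2-SVP in the gas phase and the energies are given in electronic energy, unless something else is named; a barrier is counted from the separated molecules. With that settled, the calculation finds a 14.2 kcal/mol barrier in electronic energy above the separated molecules at ωB97M-V/def2-TZVP//B3LYP-D3(BJ)/def2-SVP in the gas phase.

Now the starting point of the count. Is there a second place from which the height can be taken? There is, and from it the same saddle point shows a 19.1 kcal/mol barrier in electronic energy above the complex of the two partners at ωB97M-V/def2-TZVP//B3LYP-D3(BJ)/def2-SVP in the gas phase. How far apart do the two zeros lie at the level of the geometry itself? There, counted from the complex of the two partners the barrier in electronic energy at B3LYP-D3(BJ)/def2-SVP in the gas phase is 6.3 kcal/mol higher than counted from the separated molecules. The depth of the complex is no sharp number here: in a double-zeta basis close partners borrow each other's basis functions, and that lowers both the complex and the transition state by a few kcal/mol against the separated molecules.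

Next the level of theory. The geometries stay as they are, and only the energy evaluated on them changes. Set side by side, the barrier in electronic energy above the separated molecules in the gas phase, always with the saddle point and the minima on both sides as optimised at B3LYP-D3(BJ)/def2-SVP, comes to 9.4 kcal/mol at B3LYP-D3(BJ)/def2-SVP, 15.3 kcal/mol at M06-2X/def2-TZVP, 11.8 kcal/mol at ωB97X-D/def2-SVP and 14.2 kcal/mol at ωB97M-V/def2-TZVP. Each entry can also be quoted as a shift against the level of the geometry. For one of them, going from B3LYP-D3(BJ)/def2-SVP to ωB97X-D/def2-SVP//B3LYP-D3(BJ)/def2-SVP, in electronic energy in the gas phase, raises the barrier, counted from the separated molecules, by 2.4 kcal/mol. For another, going from B3LYP-D3(BJ)/def2-SVP to M06-2X/def2-TZVP//B3LYP-D3(BJ)/def2-SVP, in electronic energy in the gas phase, raises the barrier, counted from the separated molecules, by 6.0 kcal/mol.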